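Which bonds change in `C[C:6]#[N+:7][CH2-:4].C[C:1]#[C:9]c1cccc(C#N)c1>>C[C:6]1=[N:7][CH2:4][C:9](c2cccc(C#N)c2)=[C:1]1C`, and what stands at each reacting atom?

In `C[C:6]#[N+:7][CH2-:4]` a methyl group is bonded to C6, and a triple bond joins C6 to N7; N7 carries the formal positive charge, and its other neighbour, the methylene carbon C4, carries the formal negative charge. In `C[C:1]#[C:9]c1cccc(C#N)c1` the triple bond joins C1 and C9: C1 bears a methyl group, and C9 bears a benzene ring with a cyano group meta to the point of attachment. The step drawn here, read from left to right, is a 1,3-dipolar cycloaddition of a nitrile ylide to an alkyne.

The two carbon ends of the ylide are C6 and C4, and the two carbons of the alkyne are C1 and C9. C6-C1 forms between the methyl-bearing carbon of the ylide and the methyl-bearing carbon of the alkyne. C4-C9 forms between the methylene carbon and the aryl-bearing carbon. C1-C9, drawn triple in the alkyne, is drawn double in `C[C:6]1=[N:7][CH2:4][C:9](c2cccc(C#N)c2)=[C:1]1C`. That product contains a new five-membered ring with one nitrogen, and the triple bond of the ylide has become a carbon-nitrogen double bond at C6. The formal charges of the ylide are gone from the drawing.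

The two barriers are taken from the separated molecules; one level serves throughout, B3LYP-D3(BJ)/def2-SVP in the gas phase, for geometries and harmonic frequencies too; in this class two molecules meet at the saddle point. A barrier with zero-point energy is the electronic barrier plus the change in the energy that vibrations retain at absolute zero. This step has an electronic barrier of 5.2 kcal/mol; with zero-point energy it stands at 5.9 kcal/mol: a correction of +0.7 kcal/mol. The class is counted over 167 steps: their median correction is +0.9 kcal/mol, and four in five of them fall between +0.5 kcal/mol and +1.2 kcal/mol; the step told here lies inside that range. To estimate a further step of this class, add 0.9 kcal/mol to its electronic barrier and expect to be within 0.4 kcal/mol, as for at least four in five counted steps. Here: 6.1 kcal/mol by the sum, 5.9 kcal/mol by the calculation: 0.2 kcal/mol apart, inside the margin.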